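Which bonds have to be made and broken in `CC[C:7]1=[C:4](C(C)(C)C)[O:10][C:8](=[O:1])[C:2]1=[O:6]>>CC[C:7]([C:4](C(C)(C)C)=[O:10])=[C:2]=[O:6].[C-:8]#[O+:1]`?

The step drawn here, read from left to right, is a loss of carbon monoxide from a furan-2,3-dione to an alpha-oxoketene.

O10-C8 breaks and C8-C2 breaks, and the drawing shows no new bond between atoms that were apart. Both broken bonds end at C8, the one ring carbon that departs, and it takes O1 with it.

What does the reactant hold at these atoms? Its five-membered ring runs C2, C7, C4, O10, C8. C7 and C4 share the ring's carbon-carbon double bond; C7 bears an ethyl group and C4 a tert-butyl group. C2 and C8 are neighbouring carbonyl carbons, with O6 on C2 and O1 on C8, and C8 is also bonded to the ring oxygen O10.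

What do the two products look like? C8-O1 rises to a triple bond in carbon monoxide, drawn with a negative charge on C8 and a positive one on O1. O10-C4 rises to a double bond, the ketone of the open chain. C7-C4 drops to a single bond. C2-C7 rises to a double bond, and C2 stands between C7 and O6 as the central carbon of the ketene.

No structure was relaxed in a solvent model: each such model acts on the gas-phase geometries as they are; each barrier stands above the reactant at its lowest located minimum; every barrier here is an electronic energy at B3LYP-D3(BJ)/def2-SVP.

This step's barrier stands at 35.5 kcal/mol in the gas phase and at 38.8 kcal/mol in a conductor-like polarizable continuum model of acetonitrile; the shift with the change of medium is +3.3 kcal/mol.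

Across the 368 steps counted in this class, the same change of medium shifts the barrier by +3.1 kcal/mol in the median, and by +1.8 kcal/mol to +3.7 kcal/mol in eight of ten; this step, itself counted, lies within that span.

Should a further step of the class come up, the barrier in the gas phase plus 3.1 kcal/mol serves as the estimate of the one in the conductor-like model of acetonitrile; the margin that goes with the estimate is 1.3 kcal/mol (so far does the span reach from its median); no error of a continuum model is in that margin, only the spread of the shift.

Carried out on this step, the rule gives 35.5 kcal/mol plus 3.1 kcal/mol, that is 38.6 kcal/mol; in the conductor-like model of acetonitrile the calculation finds 38.8 kcal/mol; the gap, 0.2 kcal/mol, lies inside the margin; the barrier in the gas phase, left as it is, lies 3.3 kcal/mol from the value computed in the conductor-like model of acetonitrile.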